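`O=[C:5]=[CH:7]Cl.C1C[CH:4]=[CH:3]O1>>O=[C:5]1[C@H:7](Cl)[C@H:4]2CCO[C@@H:3]12`

`CS[CH:7]=[C:5]=O.C1C[CH:4]=[CH:3]O1>>CS[C@@H:7]1[C:5](=O)[C@H:3]2OCC[C@@H:4]12`

One class holds both reactions shown: taken from left to right as drawn, either one is a [2+2] cycloaddition of a ketene with an alkene to a cyclobutanone.

Both reactions share one left-hand partner: a five-membered ring of four carbon atoms and one oxygen atom, with one carbon-carbon double bond. That double bond joins C3 and C4, and C3 is the carbon attached to the ring oxygen. The other left-hand partner in each reaction is a ketene, with C5 as its carbonyl carbon and C7 as its terminal carbon, doubly bonded to C5. The right-hand side of each reaction is a single bicyclic molecule, in which a cyclobutanone ring is fused to the five-membered ring. The cyclobutanone ring consists of C3, C4, C7 and C5, and the bond shared by the two rings is C3-C4. Two new bonds stand on the right-hand side of both members: C7-C4 and C5-C3. C7-C5 drops to a single bond, and C3-C4 drops to a single bond. One group is changed: the chloro member has a chlorine atom on C7, and the methylthio member has a methylthio group there, attached through sulfur. On both sides of each reaction, this group sits directly on C7, an atom whose bonds change. On the left-hand side, C7 is next to C5; on the right-hand side, it is next to C5 and C4.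

A reaction energy is, for both members, the difference between the separate, relaxed molecules of the two sides, left-hand side subtracted from right-hand side; the structures of reactants and products were optimised once, at B3LYP-D3(BJ)/def2-SVP, and their harmonic frequencies come from that level too; reaction energies are ranked with their signs, the more negative being the lower, and not ranked at 1.0 kcal/mol or less apart; only the kind of energy changes; level and medium stay B3LYP-D3(BJ)/def2-SVP and the gas phase; in the free energies the temperature is 298.15 K and each molecule is an ideal gas at 1 atm; both reactions join two molecules into one; the entropy lost with the free motion of two molecules enters only the free energy, with a plus sign.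

The chloro member has a reaction energy of -30.5 kcal/mol in electronic energy, the methylthio member one of -24.9 kcal/mol; the two differ by 5.6 kcal/mol, with the chloro member the lower.

The reaction energies in free energy are -13.7 kcal/mol (the chloro member) and -7.3 kcal/mol (the methylthio member); the difference comes to 6.4 kcal/mol, and the lower value belongs to the chloro member.

Run the methylthio member's reaction forwards and the chloro member's backwards, on paper: the energy of that exchange is the methylthio member's reaction energy less the chloro member's.

The step from electronic energy to free energy changes the reaction energy of the chloro member by +16.8 kcal/mol and that of the methylthio member by +17.6 kcal/mol; that takes the difference from +5.6 kcal/mol to +6.4 kcal/mol: a change of 0.8 kcal/mol.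

Within the class (40 counted pairs from 53 reactions), by size, reaction energies shift by 17.0 kcal/mol in the median and differences change by 0.4 kcal/mol; eight in ten differences change by no more than 0.6 kcal/mol; ranking is possible in electronic energy for 36 pairs: in free energy the ranking comes out the same in 35, opposite in none, too close to call in 1; this pair was itself counted for the class.

On a further pair from this class, take the difference as it stands in electronic energy and use that value in free energy: eight pairs out of ten stay within 0.6 kcal/mol; the ranking is kept in 35 of 36 ranked pairs; for a single reaction energy the median shift is 17.0 kcal/mol: at least twice a difference's 0.4 kcal/mol; the counts compare one setting with the other and give no verdict on the harmonic treatment.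

For this pair the rule is off by 0.8 kcal/mol, a miss outside the 0.6 kcal/mol that covers eight pairs in ten; the ranking is the same both times: the chloro member lies lower in electronic energy and in free energy.

How often such an estimate holds was counted on some computed cases of the class; for further cases it may hold less often.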